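Question: for the step `C[C:3](C)=[C:2]([C-:9]=[NH2+:5])[NH2:1]>>C[C:3](C)([C:2]#[C:9][NH2:5])[NH2:1]`, describe the change from the structures and state how high its barrier is at each level applied to it.

Answer. In the reactant `C[C:3](C)=[C:2]([NH2:1])[C-:9]=[NH2+:5]`, C3 carries two methyl groups and is doubly bonded to C2. C2 bears the amino nitrogen N1 and is singly bonded to C9. C9 holds the formal negative charge and is doubly bonded to N5, which holds the formal positive charge. In the product `C[C:3](C)([NH2:1])[C:2]#[C:9][NH2:5]`, N1 sits on C3 beside the two methyl groups, C2 and C9 are joined by a triple bond, and N5 is a neutral amino group on C9. The amino group therefore moves from one carbon to its neighbour: C3-N1 forms and N1-C2 breaks. Around this shift, N5-C9 drops to a single bond, as does C3-C2, and the formal charges on C9 and N5 vanish. At the saddle point N1, C2 and C3 make up a ring of three atoms, while the changing bonds to C9 lie outside that ring.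

What does such a shift cost, and where does the product lie against the reactant? A convention comes before any number: energies are given in electronic energy at B3LYP-D3(BJ)/def2-SVP in the gas phase, unless something else is named, and a barrier is counted from the minimum at the reactant end of the path. The saddle point and the minima on both sides were optimised at B3LYP-D3(BJ)/def2-SVP, and every other level is a single point on those geometries. For the energy balance, the optimised minima give a reaction energy of -2.1 kcal/mol in electronic energy between the minima at the two ends of the path at B3LYP-D3(BJ)/def2-SVP in the gas phase.

How does the height of the barrier read from level to level? In the calculation, on the geometries optimised at B3LYP-D3(BJ)/def2-SVP, the saddle point's and those of the minima on both sides, the barrier in electronic energy above the minimum at the reactant end of the path in the gas phase comes to 59.8 kcal/mol at B3LYP-D3(BJ)/def2-SVP, 59.4 kcal/mol at B3LYP/def2-SVP and 59.6 kcal/mol at M06-2X/def2-TZVP. The dispersion term can be taken by itself: at B3LYP-D3(BJ)/def2-SVP, in electronic energy, the D3(BJ) dispersion term moves the barrier, counted from the minimum at the reactant end of the path, by 0.4 kcal/mol, which counts as about the same. The same functional with this term left out yields a reaction energy of -2.8 kcal/mol in electronic energy between the minima at the two ends of the path at B3LYP/def2-SVP//B3LYP-D3(BJ)/def2-SVP in the gas phase. Next comes the level with another functional and another basis set, for which going from B3LYP-D3(BJ)/def2-SVP to M06-2X/def2-TZVP//B3LYP-D3(BJ)/def2-SVP, in electronic energy in the gas phase, moves the barrier, counted from the minimum at the reactant end of the path, by 0.1 kcal/mol, which counts as about the same. For the balance between the two ends, that single point returns a reaction energy of -8.1 kcal/mol in electronic energy between the minima at the two ends of the path at M06-2X/def2-TZVP//B3LYP-D3(BJ)/def2-SVP in the gas phase.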